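`CC[N:1]1[CH2:6][CH2:4][C:5]1=O>>CC[N:1]=[C:5]=O.[CH2:6]=[CH2:4]` and `O=[C:5]1[CH2:4][CH2:6][N:1]1c1ccc(C(F)(F)F)cc1>>O=[C:5]=[N:1]c1ccc(C(F)(F)F)cc1.[CH2:4]=[CH2:6]`.

Read from left to right, both reactions drawn here are of one class: each is a [2+2] cycloreversion of a beta-lactam to an alkene and an isocyanate.

Common to the ethyl member and the 4-(trifluoromethyl)phenyl member is a four-membered lactam ring, and each reactant is one such ring with one substituent on its nitrogen. Going round the ring: N1 is the amide nitrogen, C5 is the carbonyl carbon bonded to N1, C4 is a methylene bonded to C5, and C6 is a methylene that joins C4 back to N1. The carbonyl oxygen sits on C5 and stays there. Two ring bonds break in both reactions, C4-C5 and C6-N1. Nothing forms between atoms that were unbonded in the ring; C4-C6 rises to a double bond, N1-C5 rises to a double bond, and the ring opens into two molecules.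

The one group that changes sits directly on N1, a reacting atom. In the ethyl member it is an ethyl group, bonded to N1 through its methylene carbon. In the 4-(trifluoromethyl)phenyl member it is a benzene ring bonded to N1 through one ring carbon, with a trifluoromethyl group para to N1. Its bond to N1 stays intact in both members. Products: N1, C5 and the oxygen make up the isocyanate, carrying the ethyl group in the ethyl member and the 4-(trifluoromethyl)phenyl group in the 4-(trifluoromethyl)phenyl member. C4 and C6 leave as ethene in both.

Electronic energy and the level B3LYP-D3(BJ)/def2-SVP apply to every barrier here; both media use one set of geometries, optimised in the gas phase; which barrier is the lower is said only for gaps over 1.0 kcal/mol; both members' barriers are counted from the reactant at its lowest located minimum.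

For the ethyl member the barrier in the gas phase is 58.6 kcal/mol, for the 4-(trifluoromethyl)phenyl member it is 58.2 kcal/mol; with 0.4 kcal/mol between the two, the barriers are too close to call.

In a conductor-like polarizable continuum model of acetonitrile, the ethyl member has a barrier of 60.1 kcal/mol and the 4-(trifluoromethyl)phenyl member one of 58.5 kcal/mol, a gap of 1.6 kcal/mol with the 4-(trifluoromethyl)phenyl member as the lower.

The ethyl member's barrier moves by +1.5 kcal/mol from the gas phase to the conductor-like model of acetonitrile, the 4-(trifluoromethyl)phenyl member's by +0.3 kcal/mol; the gap, the 4-(trifluoromethyl)phenyl member's barrier less the ethyl member's, goes from -0.4 kcal/mol to -1.6 kcal/mol: a move of 1.2 kcal/mol.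

For the 41 pairs counted in this class, which 32 reactions make up, the sizes of the moves have these medians: 0.7 kcal/mol for a barrier, 0.9 kcal/mol for a gap; for eight of ten gaps the move is 1.3 kcal/mol or less; taken over the 12 pairs whose gap is called in the gas phase: the same order in the conductor-like model of acetonitrile in 12, the other order in none, too close to call in none; this pair is among those counted.

For a further pair of this class, the gap in the conductor-like model of acetonitrile is estimated as the gap in the gas phase, plus or minus 1.3 kcal/mol in eight cases of ten; a barrier by itself moves by 0.7 kcal/mol in the median, no further than a gap (0.9 kcal/mol); how true the continuum model is lies outside these numbers.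

With 1.2 kcal/mol, the move of this pair's gap lies within the allowance of 1.3 kcal/mol; the order of the two is too close to call in the gas phase and called in the conductor-like model of acetonitrile, with the 4-(trifluoromethyl)phenyl member the lower.

How often such an estimate holds was counted on some computed cases of the class; for further cases it may hold less often.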